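Student: How does this rearrangement run along its path, and where on that path does its transition state lie?

Let us begin with what the drawing shows. The reactant is `CC(C)(C)O/[CH:3]=[CH:7]\[O:1][CH2:2]/[CH:9]=[CH:8]/C`. C3 and C7 are joined by a double bond, and each of them carries an oxygen. The oxygen on C3 belongs to a tert-butoxy group. The oxygen on C7 is O1, which is bonded to the methylene carbon C2. C2 is attached to C9, and C9 is joined by a double bond to C8, which bears a methyl group. The product is `CC(C)(C)O[C@@H:3]([C@@H:8](C)[CH:9]=[CH2:2])[CH:7]=[O:1]`. Comparing the two drawings gives the list of changes. C3-C8 forms. O1-C2 breaks. C7-O1 rises to a double bond, which leaves an aldehyde at C7. C2-C9 rises to a double bond, which leaves a terminal alkene. C3-C7 drops to a single bond, and C9-C8 drops to a single bond. At the transition state the reacting atoms form a ring of six atoms, in a chair shape.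

What would one expect from the structures alone? A forecaster who saw no numbers expected a single transition state with no intermediate. The forecaster reasoned that the carbon-oxygen bond is weak and that the developing aldehyde would ease its loosening. It reasoned that the tert-butoxy group on C3 would let charge build there without much progress in the new carbon-carbon bond. The transition state should, in the forecaster's view, sit roughly midway between reactant and product. On the size of the barrier, the forecaster thought that the tert-butoxy group would help somewhat and that the methyl group on C8 would add a small penalty.

Now we walk along the computed path. Two conventions come in here. For the energies, the level is B3LYP-D3(BJ)/def2-SVP in the gas phase and the energies are given in electronic energy, unless something else is named; a barrier is counted from the minimum at the reactant end of the path. For the bonds, the bond orders are of Wiberg's kind, in the IAO basis.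

Look at the two ends of the chain, C3 and C8, and at the link between O1 and C2, near the start of the stretch: at 1% of the stretch of the path in which the bonds change the electronic energy at B3LYP-D3(BJ)/def2-SVP in the gas phase is 10.2 kcal/mol above the minimum at the reactant end of the path, with C3-C8 at 2.79 Å (bond order 0.03), O1-C2 at 1.50 Å (0.86).

Where is the top of the path? In the calculation, the transition state comes at 38% of the stretch of the path in which the bonds change. The path itself has a 22.7 kcal/mol barrier in electronic energy above the minimum at the reactant end of the path at B3LYP-D3(BJ)/def2-SVP in the gas phase. A single-point energy on the same geometries yields a 29.5 kcal/mol barrier in electronic energy above the minimum at the reactant end of the path at ωB97M-V/def2-TZVP//B3LYP-D3(BJ)/def2-SVP in the gas phase. On this quantity, the blind forecast of 27.0 kcal/mol for the barrier in electronic energy above the minimum at the reactant end of the path at B3LYP-D3(BJ)/def2-SVP in the gas phase came out 4.3 kcal/mol too high.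

How do the two bonds stand relative to each other at that top? There, O1-C2 is further along than C3-C8 at the transition state. Concerning the sequence, the blind forecast that O1-C2 would change before C3-C8 along the path holds: along the path O1-C2 changes before C3-C8. The forecast that the transition state would be central holds: judged by how far the bond changes have come, the transition state is central.

Does anything interrupt the way to the product? As to the shape of the path, the forecast that the path would run in one stage holds: the path has a single stage.

Finally, look at the same two atom pairs near the product end: at 98% of the stretch of the path in which the bonds change the electronic energy at B3LYP-D3(BJ)/def2-SVP in the gas phase is 0.1 kcal/mol below the minimum at the reactant end of the path, with C3-C8 at 1.66 Å (bond order 0.86), O1-C2 at 2.65 Å (0.02).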